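I start with what is drawn. The reactant is `[H]/N=C/CC`, with labels `[H]/N=[CH:3]/[CH2:1]C`. C3 is the imine carbon. It carries a double bond to nitrogen, the hydrogen H3, and a single bond to C1. The nitrogen holds one hydrogen of its own. C1 is the neighbouring methylene carbon. It bears a methyl group and the hydrogen H1.

Now the products, `C[CH:1]=[C:3]=N` and `[H][H]`. Dihydrogen leaves, and its two atoms are H3 and H1. So I list the changes. C1-H1 breaks. C3-H3 breaks. H3-H1 forms. C1-C3 rises to a double bond, and C3 ends with a double bond on each side, one to C1 and one to nitrogen. The methyl group and the hydrogen on nitrogen keep their places.

I commit to the shape. Both hydrogens depart from adjacent carbons in the same step. At the saddle point the reacting atoms C1, C3, H3 and H1 form a ring of four atoms.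

Before any energy I fix the convention: barriers are counted from the minimum at the reactant end of the path; unless something else is named they are given in electronic energy, in the gas phase, at B3LYP-D3(BJ)/def2-SVP. The saddle point and the minima on both sides were optimised at B3LYP-D3(BJ)/def2-SVP, and every other level is a single point on those geometries.

What is open? How high is the barrier for this loss of dihydrogen? How does the number change when the dispersion term is left out? What does M06-2X/def2-TZVP make of the same structures?

Shifts come before barriers. For the dispersion term the calculation finds that at B3LYP-D3(BJ)/def2-SVP, in electronic energy, the D3(BJ) dispersion term moves the barrier, counted from the minimum at the reactant end of the path, by 0.5 kcal/mol, which counts as about the same. Next the other level: set against B3LYP-D3(BJ)/def2-SVP, M06-2X/def2-TZVP//B3LYP-D3(BJ)/def2-SVP raises the barrier, counted from the minimum at the reactant end of the path, by 4.7 kcal/mol, both in electronic energy in the gas phase.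

Now the barriers themselves, level by level: on the geometries optimised at B3LYP-D3(BJ)/def2-SVP, the saddle point's and those of the minima on both sides, the barrier in electronic energy above the minimum at the reactant end of the path in the gas phase comes to 93.8 kcal/mol at B3LYP-D3(BJ)/def2-SVP, 94.4 kcal/mol at B3LYP/def2-SVP and 98.6 kcal/mol at M06-2X/def2-TZVP.

The reaction energies remain, in the same order of levels. How do the two ends of the path stand to each other? The geometry's own level yields a 40.1 kcal/mol reaction energy in electronic energy between the minima at the two ends of the path at B3LYP-D3(BJ)/def2-SVP in the gas phase. With the dispersion term left out, I get a 39.0 kcal/mol reaction energy in electronic energy between the minima at the two ends of the path at B3LYP/def2-SVP//B3LYP-D3(BJ)/def2-SVP in the gas phase. The third single point comes to a 39.7 kcal/mol reaction energy in electronic energy between the minima at the two ends of the path at M06-2X/def2-TZVP//B3LYP-D3(BJ)/def2-SVP in the gas phase.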